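Across `CC(=O)[C:3]#[N+:8][N-:5]C.C[Si](C)(C)[C:9]#[CH:2]>>CC(=O)[c:3]1[n:8][n:5](C)[c:9]([Si](C)(C)C)[cH:2]1`, the bonds to be made are C3-C2 and N5-C9, and none is drawn as broken. C3 carries the acetyl group, N5 the methyl group and C9 the trimethylsilyl group, while C2 keeps its hydrogen. The bonds C3-N8 and C2-C9, drawn triple on the left, stand as ring bonds on the right, and N8-N5 becomes a ring bond as well. The atoms C3, N8, N5, C9 and C2 close a five-membered ring.

As drawn, from left to right, this step is a 1,3-dipolar cycloaddition of a nitrile imine to an alkyne.

How high is the climb to the saddle point between these two ends? Does that height stay put from one kind of energy to the next? And where does the count begin: at the separated molecules, or at a complex of the two?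

Unless something else is named, an energy here is an electronic energy at ωB97M-V/def2-TZVP on geometries from B3LYP-D3(BJ)/def2-SVP in the gas phase, and a barrier is counted from the separated molecules. The saddle point of this step stands at a 3.5 kcal/mol barrier at ωB97M-V/def2-TZVP//B3LYP-D3(BJ)/def2-SVP in the gas phase, in electronic energy, above the separated molecules.

The kinds of energy can now be taken one at a time. The first rung of the ladder brings a 3.9 kcal/mol barrier at ωB97M-V/def2-TZVP//B3LYP-D3(BJ)/def2-SVP in the gas phase, in electronic energy with zero-point energy, above the separated molecules. The next rung brings a 3.9 kcal/mol barrier at ωB97M-V/def2-TZVP//B3LYP-D3(BJ)/def2-SVP in the gas phase, in enthalpy, above the separated molecules. The calculation then places the same saddle point at a 15.1 kcal/mol barrier at ωB97M-V/def2-TZVP//B3LYP-D3(BJ)/def2-SVP in the gas phase, in free energy (harmonic, 1 atm), above the separated molecules. A different treatment of the low modes gives a 16.6 kcal/mol barrier at ωB97M-V/def2-TZVP//B3LYP-D3(BJ)/def2-SVP in the gas phase, in free energy (low modes after Grimme, 1 atm), above the separated molecules.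

One choice remains on this ladder. A standard state names the reference concentration of every dissolved species, the one at which its free energy is quoted. With that reference the harmonic count comes to a 13.2 kcal/mol barrier at ωB97M-V/def2-TZVP//B3LYP-D3(BJ)/def2-SVP in the gas phase, in free energy (harmonic, 1 M), above the separated molecules. The corresponding count for the Grimme treatment is a 14.7 kcal/mol barrier at ωB97M-V/def2-TZVP//B3LYP-D3(BJ)/def2-SVP in the gas phase, in free energy (low modes after Grimme, 1 M), above the separated molecules.

Each of these barriers began at the separated molecules. The two partners also form a complex at the reactant end of the path, and that minimum is a starting point of its own. How high is the saddle point when seen from there? Counted from that complex, the climb is an 8.6 kcal/mol barrier at ωB97M-V/def2-TZVP//B3LYP-D3(BJ)/def2-SVP in the gas phase, in electronic energy, above the complex of the two partners. The matching free-energy figure is a 9.3 kcal/mol barrier at ωB97M-V/def2-TZVP//B3LYP-D3(BJ)/def2-SVP in the gas phase, in free energy (low modes after Grimme, 1 M), above the complex of the two partners. Counted from the complex of the two partners the barrier in electronic energy at B3LYP-D3(BJ)/def2-SVP in the gas phase is 8.5 kcal/mol higher than counted from the separated molecules. One caution: in a basis of this size each partner borrows the other's basis functions once the two are close, which lowers the complex and the transition state by a few kcal/mol against the separated molecules (basis-set superposition).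

The path then runs on to the ring. The step has a -104.8 kcal/mol reaction energy at ωB97M-V/def2-TZVP//B3LYP-D3(BJ)/def2-SVP in the gas phase, in electronic energy, between the minima at the two ends of the path. The path also has a -100.8 kcal/mol reaction energy at B3LYP-D3(BJ)/def2-SVP in the gas phase, in electronic energy, between the minima at the two ends of the path.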